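`C[C:3]#[N+:1][S-:2].CC(C)(C)[C:7]#[CH:9]`

Let us start with what stays put. Both reactions use the same terminal alkyne, `[CH:9]#[C:7]C(C)(C)C`, with the tert-butyl group on C7 and a hydrogen on C9. Both use a partner built on the chain C3, N1, S2. In both, two bonds form: C3-C7, a new carbon-carbon bond, and S2-C9, a new carbon-sulfur bond. Each product is a five-membered ring with sulfur and nitrogen as neighbours.

What we change is the group on C3. The methyl member starts from `C[C:3]#[N+:1][S-:2]` and the cyclobutyl member from `[S-:2][N+:1]#[C:3]C1CCC1`. That group stands directly on a reacting atom. The new bond C3-C7 forms at that carbon. S2, at the other end of the chain, carries nothing that changes. Two questions are open on the board. What does this swap do to the barrier? And what does it do to each of the two new bonds at the transition state?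

For the energies, barriers are counted from the separated molecules; unless something else is named they are given in electronic energy, in the gas phase, at ωB97M-V/def2-TZVP//B3LYP-D3(BJ)/def2-SVP. Setting the two members side by side, going from the methyl member to the cyclobutyl member lowers the barrier in electronic energy above the separated molecules at ωB97M-V/def2-TZVP//B3LYP-D3(BJ)/def2-SVP in the gas phase by 1.1 kcal/mol, from 16.6 kcal/mol to 15.5 kcal/mol.

Now we go to the transition states, one member at a time. Here the bond orders are of Wiberg's kind, in the IAO basis and the charges are IAO charges, at B3LYP-D3(BJ)/def2-SVP. The bond to ask about is C3-C7, on the carbon that carries the changed group, and then S2-C9, at the other end of the chain. Is either of them further along in the methyl member? S2-C9 and C3-C7 are about equally far along at the transition state of the methyl member. And in the cyclobutyl member? S2-C9 and C3-C7 are about equally far along at the transition state of the cyclobutyl member. Where on the path do these saddle points lie? The transition state is early in both members.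

Next we lay the two members against each other, bond by bond and atom by atom: the two members are about the same in the share of its change in bond order that C3-C7 has made, the share of its change in bond order that S2-C9 has made, the charge on C3, the charge on S2, the charge on C7 and the charge on C9, all at the transition state.

Where does the step end? Each member closes its ring, and the reaction energy in electronic energy between the separate, relaxed molecules of the two sides at ωB97M-V/def2-TZVP//B3LYP-D3(BJ)/def2-SVP in the gas phase for the methyl member, -81.8 kcal/mol, and that for the cyclobutyl member, -82.1 kcal/mol, are about the same.

One pair of barriers remains to set beside the pair we began with: the barrier in electronic energy above the separated molecules at B3LYP-D3(BJ)/def2-SVP in the gas phase for the cyclobutyl member, 11.0 kcal/mol, is lower than that for the methyl member, 12.2 kcal/mol.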